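Study notes on one step: `c1(ccc(cc1)F)-n1/c(snc1NC(=O)c1ccc(cc1)-[c:7]1[n:11][n:6][c:2](C)[n:4][n:5]1)=N\[H].[CH:1]1CC[CH:3]=1>>c1(F)ccc(-n2c(ns/c2=N/[H])NC(=O)c2ccc([C@@:7]34[N:5]=[N:4][C@:2]([N:6]=[N:11]3)(C)[C@@H:3]3CC[C@H:1]43)cc2)cc1`

The forecaster thought first of the substrate's tetrazine ring as an electron-poor partner, with C2 and C7 as the ring carbons that would take up the C1-C3 double bond of the cyclobutene. The forecaster was shown the structures, the bonds that change, the method and the questions, but no number.

This is a cycloaddition of an alkene to a tetrazine, as far as the bicycle that still holds nitrogen.

Read off the drawing: C7 carries the aryl ring, C2 carries the methyl group, and C1 and C3 are the alkene carbons of the four-membered ring. In the drawn product C7 is joined to C1 and C2 to C3, so two bonds form, C1-C3 drops to a single bond, and both nitrogen-nitrogen pairs stand as double bonds.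

The forecaster judged the cyclobutene an unactivated alkene. It reasoned that the pinched ring would reduce the distortion needed to reach the transition state. It expected further relief when the alkene carbons pyramidalized. The forecaster thought the tetrazine would have to pay for puckering into a boat. The aryl group should begin to lose conjugation at C7. The forecaster argued that the amide on the aryl ring would make the tetrazine modestly more electrophilic. It assumed that the methyl group on C2 would act as a weak donor. The forecaster reasoned that binding between the two partners would add to the barrier as counted. From these costs and gains the forecaster inferred one figure for the barrier.

For the geometry, the forecaster mistakenly pictured C7 as the more electrophilic carbon that could spread developing charge into the acceptor-bearing ring, though an acceptor on C7 makes the far carbon, C2, the more electrophilic one. It expected C7-C1 to be the shorter forming bond at the saddle point, and it expected C2-C3 to be somewhat longer at the methyl-bearing carbon.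

On to the calculation. The neural network potential OrbMol v2 yielded both energies and geometries. The potential imitates ωB97M-V with def2-TZVPD. A small network trained on related steps at the potential's target DFT level corrected both geometries and energies. Gas-phase electronic energy is meant, counted from the complex of both partners.

This step has an activation barrier of 14.3 kcal/mol. The blind guess of 16.0 kcal/mol for the barrier lay 1.7 kcal/mol too high. The step as a whole comes with a reaction energy of -23.6 kcal/mol, from one end of the path to the other. The start is one located arrangement of the partners, in one conformer, which need not be the lowest.

Now the bonds. Charges and Wiberg bond orders come from GFN2-xTB. In the cyclobutene part, the saddle point shows C1-C3 with a bond order of 1.52 in the transition state. Around C7 the ring has N5-C7 with a bond order of 1.24 and C7-N11 with a bond order of 1.23. Around C2 it has C2-N4 with a bond order of 1.23 and C2-N6 with a bond order of 1.23. The two nitrogen-nitrogen pairs carry N4-N5 with a bond order of 1.54 and N11-N6 with a bond order of 1.55. The new carbon-carbon bonds show C7-C1 with a bond order of 0.27 and C2-C3 with a bond order of 0.31.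

In the product those two bonds stand at a C7-C1 distance of 1.55 Å at the end of the path and a C2-C3 distance of 1.54 Å at the product end.

Back at the saddle point, the computed structure has a C7-C1 separation of 2.18 Å at the transition state. The forecast of 2.20 Å for C7-C1 turned out 0.02 Å too long. The other new bond there comes in with C2-C3 measuring 2.12 Å at the saddle point. The forecast of 2.28 Å for C2-C3 was 0.16 Å too long. The guess that C7-C1 would be the shorter forming bond did not hold.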